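I start with the alkene, `COC([CH:9]=[C:7](C)C)OC`. C7 carries two methyl groups. C9 carries one hydrogen and a carbon bearing two methoxy groups. The other molecule is nitrous oxide, `[N-:1]=[N+:6]=[O:4]`, with N1 at one end, N6 in the middle and O4 at the other end. I write the step down: `[N-:1]=[N+:6]=[O:4].COC(OC)[CH:9]=[C:7](C)C>>COC(OC)[C@H:9]1[O:4][N:6]=[N:1][C:7]1(C)C`. Two bonds form, O4-C9 and N1-C7. C9-C7 drops to a single bond, and so does O4-N6. The product has a ring of five atoms. The step drawn here, read from left to right, is a 1,3-dipolar cycloaddition of nitrous oxide to an alkene.

What would the structures lead one to expect? The forecaster reasoned that nitrous oxide would be a sluggish partner. It reasoned that the stable, linear molecule would have to bend before the new bonds could begin. The forecaster thought this distortion would be the main cost of the barrier. The methyl groups and the group on C9 should trim the barrier slightly. The forecaster reasoned that the need for both alkene ends to approach at once would offset much of that gain. For the overall energy, the forecaster reasoned that two new sigma bonds would outweigh the lost carbon-carbon pi bond. It thought the weak oxygen-nitrogen bond of the ring would limit the gain. The step should still release energy.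

Now I need the climb itself. First the terms: the level is ωB97M-V/def2-TZVP//B3LYP-D3(BJ)/def2-SVP in the gas phase, the energies are given in electronic energy and a barrier is counted from the separated molecules, unless something else is named. The calculation gives a barrier of 28.5 kcal/mol at ωB97M-V/def2-TZVP//B3LYP-D3(BJ)/def2-SVP in the gas phase, in electronic energy, above the separated molecules. The blind forecast of 31.0 kcal/mol for the barrier in electronic energy above the separated molecules at ωB97M-V/def2-TZVP//B3LYP-D3(BJ)/def2-SVP in the gas phase proved 2.5 kcal/mol too high.

What do other methods give on the same structures? Keeping the structures of the saddle point and of the minima on both sides as B3LYP-D3(BJ)/def2-SVP gave them, the barrier in electronic energy above the separated molecules in the gas phase is 23.2 kcal/mol at B3LYP-D3(BJ)/def2-SVP, 28.4 kcal/mol at ωB97X-D/6-311+G(d,p), 27.9 kcal/mol at ωB97X-D/def2-SVP and 28.5 kcal/mol at ωB97M-V/def2-TZVP. I take the shifts one at a time, against the method that made the geometries. From B3LYP-D3(BJ)/def2-SVP to ωB97X-D/6-311+G(d,p)//B3LYP-D3(BJ)/def2-SVP the barrier, counted from the separated molecules, rises by 5.2 kcal/mol; both barriers are in electronic energy in the gas phase. Next, from B3LYP-D3(BJ)/def2-SVP to ωB97X-D/def2-SVP//B3LYP-D3(BJ)/def2-SVP the barrier, counted from the separated molecules, rises by 4.7 kcal/mol; both barriers are in electronic energy in the gas phase.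

Last, the surroundings. I go through them one by one. Going from the gas phase to a conductor-like polarizable continuum model of acetonitrile at B3LYP-D3(BJ)/def2-SVP, in electronic energy, moves the barrier, counted from the separated molecules, by 0.1 kcal/mol: the two values count as about the same. Next, going from the gas phase to the SMD (solvation model based on density) continuum model of acetonitrile at B3LYP-D3(BJ)/def2-SVP, in electronic energy, lowers the barrier, counted from the separated molecules, by 1.4 kcal/mol. Then, going from the gas phase to a conductor-like polarizable continuum model of toluene at B3LYP-D3(BJ)/def2-SVP, in electronic energy, moves the barrier, counted from the separated molecules, by 0.1 kcal/mol: the two values count as about the same. Finally, going from the gas phase to the SMD (solvation model based on density) continuum model of toluene at B3LYP-D3(BJ)/def2-SVP, in electronic energy, moves the barrier, counted from the separated molecules, by 0.6 kcal/mol: the two values count as about the same.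

Where does the step lead? The path ends with a -10.0 kcal/mol reaction energy at ωB97M-V/def2-TZVP//B3LYP-D3(BJ)/def2-SVP in the gas phase, in electronic energy, between the minima at the two ends of the path. I also note a -3.6 kcal/mol reaction energy at B3LYP-D3(BJ)/def2-SVP in the gas phase, in electronic energy, between the minima at the two ends of the path. And I count a -16.0 kcal/mol reaction energy at ωB97M-V/def2-TZVP//B3LYP-D3(BJ)/def2-SVP in the gas phase, in electronic energy, between the separate, relaxed molecules of the two sides. The blind forecast of -15.0 kcal/mol for the reaction energy in electronic energy between the separate, relaxed molecules of the two sides at ωB97M-V/def2-TZVP//B3LYP-D3(BJ)/def2-SVP in the gas phase proved 1.0 kcal/mol too high, which counts as a hit.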